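Start with the groups that sit on the reacting atoms in this drawing: `O=[N+]([O-])c1cccc([C:2](/[CH:1]=[CH:7]\[CH3:4])=[O:8])c1>>O=[N+]([O-])c1cccc(/[C:2](=[CH:1]/[CH:7]=[CH2:4])[OH:8])c1`. As drawn, from left to right, this step is a [1,5] sigmatropic shift of hydrogen from a methyl group, cis to the carbonyl group, to the oxygen of an enone or enal, giving a dienol. The starting molecule is a ketone. Its carbonyl carbon, C2, is double-bonded to O8 and also bears an aryl ring and the alkene carbon C1. That ring carries a nitro group meta to the ketone. C1 has one hydrogen and is double-bonded to C7, which has one hydrogen of its own and the methyl carbon C4. C4 holds three hydrogens, and the one named H4 is the hydrogen that changes partner. The atoms of the bond changes run in a line: H4, C4, C7, C1, C2, O8. The H4-C4 bond breaks and the H4-O8 bond forms. C4-C7 rises to a double bond, C7-C1 drops to a single bond, C1-C2 rises to a double bond, and C2-O8 drops to a single bond. In the product O8 is a hydroxyl oxygen bearing the former H4, C2 is an enol carbon, and C4 is a methylene end with two hydrogens. Measured from the reactant at its lowest located minimum, the two barriers share one level, B3LYP-D3(BJ)/def2-SVP, which also gave geometries and harmonic frequencies; the gas counts as ideal, 1 atm, 298.15 K; in this class one molecule passes through the saddle point. Zero-point energy, thermal enthalpy and entropy all change on the way up; the first two changes, and minus the temperature times the third, make the electronic barrier a free energy of activation. On this step a correction of -1.2 kcal/mol links the electronic barrier, 27.4 kcal/mol, to the barrier in free energy, 26.2 kcal/mol. The corrections of 225 counted steps of the class have a median of -1.6 kcal/mol; four fifths lie from -2.0 kcal/mol to -1.2 kcal/mol; the step told here lies at the upper end of that range. An estimate for a further step of the class: its electronic barrier with 1.6 kcal/mol taken off, give or take 0.4 kcal/mol; at least four counted steps in five bear that out. On this step the rule predicts 25.8 kcal/mol, the calculation finds 26.2 kcal/mol, 0.4 kcal/mol away, inside the margin.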